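Start with the bonds you have to make and break, named by the atom labels in this reaction: `CC(=O)[CH:2]=[N+:3]=[N-:7].C[C:8]#[C:4]C(F)F>>CC(=O)[C@@H:2]1[N:3]=[N:7][C:8](C)=[C:4]1C(F)F`. The step drawn here, read from left to right, is a 1,3-dipolar cycloaddition of a diazo compound to an alkyne. Look at the diazo compound `CC(=O)[CH:2]=[N+:3]=[N-:7]`: what sits on C2? C2 bears one hydrogen and an acetyl group, and it is double-bonded to N3, which carries the formal positive charge, while the terminal N7 carries the formal negative charge. Now the alkyne `C[C:8]#[C:4]C(F)F`: what sits at its two ends? C8 bears a methyl group and C4 bears a difluoromethyl group, with a triple bond between them. Which bonds do you have to make? C2-C4 forms, joining the diazo carbon to the carbon with the difluoromethyl group, and N7-C8 forms, joining the terminal nitrogen to the carbon with the methyl group. Which bonds give way? C2-N3 drops to a single bond, and C4-C8 goes from triple to double. What is new in the product? You have a five-membered ring of C2, N3, N7, C8 and C4, free of formal charges, and C2 is now a stereocentre bearing hydrogen, the acetyl group, N3 and C4.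

Gas phase, electronic energies, barriers from the complex of the two partners; the geometries come from B3LYP-D3(BJ)/def2-SVP. -1.7 kcal/mol: by so much this step's barrier moves from M06-2X/def2-TZVP, 24.0 kcal/mol, to ωB97M-V/def2-TZVP, 22.3 kcal/mol. That move has a median of -1.5 kcal/mol in its class (54 steps computed alike) and runs from -2.1 kcal/mol to -1.1 kcal/mol in eight of ten: this step lies inside that span. For a next step of this class computed alike, add the class's median to its barrier at M06-2X/def2-TZVP and allow 0.6 kcal/mol either way for the barrier at ωB97M-V/def2-TZVP: it held in eight of ten or more of these steps. Left as it stands, this step's 24.0 kcal/mol at M06-2X/def2-TZVP lies 1.7 kcal/mol from its barrier at ωB97M-V/def2-TZVP; the sum with the median is 22.5 kcal/mol, 0.2 kcal/mol the distance left: within the allowance. This step is not among the 54 steps counted.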